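What could the forecaster see, and what not? It had the two drawn structures, the list of bonds that change, the level of theory and the medium. It had no number of the calculation. The reactant is `[H]/N=[CH:4]/[CH:7]1[C:8](=[CH2:1])[C:3]1=C` and the product is `[H]/N=[CH:4]/[C:3](=C)[CH:7]=[C:8]=[CH2:1]`.

What do the drawings say by themselves? In the reactant C7, C8 and C3 make a three-membered ring. C8 bears the methylene carbon C1 outside the ring, C3 bears a methylene group of its own, and C7 bears the imine carbon C4. In the product there is no ring. C3-C8 breaks, C4-C7 breaks, and C3-C4 forms. C7-C8 rises to a double bond, so C7, C8 and C1 stand in the product as a chain of two cumulated double bonds. The reacting atoms C3, C4, C7 and C8 form a ring of four atoms at the transition state.

How did the forecaster arrive at a barrier height? The forecaster reasoned that opening the small ring would give the step a strong driving force. It reasoned further that the imine would become conjugated with the neighbouring methylene group in the product. The imine carbon was thought to migrate readily through a bridged arrangement. Against this, the forecaster argued that two single bonds would have to break at once while only one new single bond forms. From these opposing points it expected a barrier that would be neither small nor extreme.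

What did it picture at the saddle point? The forecaster pictured C4 bridging between C7 and C3, with the new bond to C3 expected to be long still. It expected C3-C8 to be stretched clearly beyond a bonded distance but not yet parted. Bond making and bond breaking should stand at about equal shares, so the forecaster expected a central transition state.

What geometry does the calculation give? The saddle point shows 1.51 Å for C3-C8 and 2.01 Å for C4-C7 and 1.66 Å for C3-C4 at the transition state. On the two breaking bonds: C3-C8 at the transition state, 1.51 Å, is shorter than C4-C7, 2.01 Å.

How far has each bond changed there? A word on the measure comes before the figures: by bond order is meant the Wiberg bond order in the IAO basis, by charge the IAO charge, at B3LYP-D3(BJ)/def2-SVP on the data set's geometries. The calculation gives a bond order of 0.86 for C3-C8 at the transition state, beside a bond order of 0.32 for C4-C7 and a bond order of 0.64 for C3-C4. As shares of the whole change: C3-C8 has made 17% of its change in bond order, C4-C7 has made 69% of its change in bond order, and C3-C4 has made 60% of its change in bond order. On the ring bond and the bond to the imine carbon: C4-C7 is further along than C3-C8 at the transition state. On the ring bond and the new bond: at the transition state, C3-C4 is further along than C3-C8. Over all three, on average the three forming and breaking bonds stand at 49% of their change in bond order at the transition state.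

How high is the barrier? The convention for the energies is this: barriers are counted from the reactant as the data set optimised it on its own; unless something else is named they are given in electronic energy, in the gas phase, at B3LYP-D3/TZVP. The RGD1 data set reports no path followed from this saddle point at a DFT level; it assigned the saddle point to this reaction with a trained classifier; the energies, at B3LYP-D3/TZVP, are the set's own, and the bond orders and charges are ours, at B3LYP-D3(BJ)/def2-SVP on the set's geometries. The data set lists this step in the opposite direction: the side told here as the reactant is the one that it lists as the product, and the barrier told here is counted from the data set's own energies of the saddle point and of that side. The calculation gives a barrier of 76.6 kcal/mol in electronic energy at B3LYP-D3/TZVP in the gas phase (above the reactant as the data set optimised it on its own). Between the two sides it gives a reaction energy in electronic energy at B3LYP-D3/TZVP in the gas phase (between the molecules of the two sides, each as the data set optimised it on its own) that comes to -19.2 kcal/mol. For the way back it gives a reverse barrier in electronic energy at B3LYP-D3/TZVP in the gas phase (above the product as the data set optimised it on its own) that comes to 95.8 kcal/mol.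

What became of each item of the forecast? On the barrier: the blind forecast of 40.0 kcal/mol for the barrier in electronic energy at B3LYP-D3/TZVP in the gas phase (above the reactant as the data set optimised it on its own) came out 36.6 kcal/mol too low. On the ring bond: the blind forecast of 2.25 Å for C3-C8 at the transition state came out 0.74 Å too long. On the new bond: the forecast of 2.05 Å for C3-C4 came out 0.39 Å too long. On the place of the saddle point between the two sides: the blind forecast that the transition state would be central holds: the saddle point is central.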